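`[CH:3]#[N+:9][S-:7].COC[C:2](c1ncco1)=[O:8]>>COC[C@:2]1(c2ncco2)[S:7][N:9]=[CH:3][O:8]1`

`C[C:3]#[N+:9][S-:7].COC[C:2](c1ncco1)=[O:8]>>COC[C@:2]1(c2ncco2)[S:7][N:9]=[C:3](C)[O:8]1`

Taken from left to right as drawn, the one reaction is a 1,3-dipolar cycloaddition of a nitrile sulfide to a carbonyl group and so is the other.

The single change between the two reactions stands on C3: the hydrogen member has a hydrogen atom there, the methyl member a methyl group. On the left-hand side of each reaction stand two molecules. One is the nitrile sulfide, a chain of C3, N9 and S7, with C3 triply bonded to N9, a positive charge on N9 and a negative charge on S7. The other, the same in both members, is a ketone whose carbonyl carbon C2, double-bonded to O8, carries a methoxymethyl group and an oxazole ring. On the right-hand side of each reaction stands one molecule, which holds a new five-membered ring. That ring runs C2, S7, N9, C3, O8 and back to C2. Two new bonds close it: C3-O8 forms and S7-C2 forms. O8-C2 drops to a single bond, C3-N9 is drawn double, and the charges on N9 and S7 are gone. The hydrogen atom or methyl group sits directly on C3, an atom whose bonds change, on both sides: at the end of the chain on the left, and in the ring between N9 and O8 on the right.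

Either member's reaction energy is a difference between the separate, relaxed molecules of the two sides: right-hand side less left-hand side; what is compared throughout is the electronic reaction energy at B3LYP-D3(BJ)/def2-SVP; which member has the lower, that is the more negative, reaction energy is said only for differences above 1.0 kcal/mol; reactants and products keep their gas-phase structures, and the solvent model is applied to these in a single-point calculation.

In the gas phase the hydrogen member shows a reaction energy of -33.0 kcal/mol, the methyl member one of -31.8 kcal/mol; the hydrogen member's reaction energy is the lower of the two, by 1.2 kcal/mol.

The hydrogen member's reaction energy in a conductor-like polarizable continuum model of toluene amounts to -30.6 kcal/mol, the methyl member's to -28.4 kcal/mol, so that the hydrogen member lies 2.2 kcal/mol lower.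

The difference, the methyl member's reaction energy less the hydrogen member's, is itself a reaction energy: that of a formal exchange, the methyl member's reaction run forwards and the hydrogen member's run backwards.

As the medium changes, the hydrogen member's reaction energy shifts by +2.4 kcal/mol, the methyl member's by +3.4 kcal/mol; the difference reads +1.2 kcal/mol in the gas phase and +2.2 kcal/mol in the conductor-like model of toluene and so changes by 1.0 kcal/mol.

For 38 pairs from 36 reactions of the class, signs aside, the median is 2.4 kcal/mol for a reaction energy's shift and 0.9 kcal/mol for a difference's change, and 1.4 kcal/mol bounds the change in eight pairs out of ten; 31 pairs can be ranked in the gas phase, and in the conductor-like model of toluene the ranking is unchanged in 29, reversed in none and lost, as too close, in 2; this pair is part of that count.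

Looking ahead to the next pair of this class, the difference in the gas phase is kept as the estimate in the conductor-like model of toluene, with 1.4 kcal/mol either way covering eight cases out of ten; in 29 of the 31 ranked pairs the lower member stays the same; one reaction energy alone shifts by 2.4 kcal/mol in the median, at least double the 0.9 kcal/mol of a difference; the 1.4 kcal/mol reflects how the differences scatter, not how accurate the continuum model is.

Held against that rule, this pair's difference changes by 1.0 kcal/mol, within the rule's 1.4 kcal/mol; the ranking is the same both times: the hydrogen member lies lower in the gas phase and in the conductor-like model of toluene.

How often such an estimate holds was counted on some computed cases of the class; for further cases it may hold less often.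

The gas-phase reaction energies are better taken from ωB97M-V/def2-TZVP, which on the same geometries gives -40.3 kcal/mol for the hydrogen member and -39.1 kcal/mol for the methyl member.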